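`CO[C@@:3]12[CH:7]=[CH:5][C@@H:4]([C:2](=O)[O:11]1)[C:10](C)=[CH:8]2`

A: Start with the groups on the reacting atoms. C3 carries a methoxy group and is bonded to the ring oxygen O11, which is bonded in turn to the carbonyl carbon C2. C4 carries one hydrogen and is also bonded to C2. Its neighbour C10 bears a methyl group.

B: Draw the whole step for me.

A: The step runs `CO[C@@:3]12[CH:7]=[CH:5][C@@H:4]([C:2](=O)[O:11]1)[C:10](C)=[CH:8]2>>CO[c:3]1[cH:7][cH:5][cH:4][c:10](C)[cH:8]1.O=[C:2]=[O:11]`.

A: The step drawn here, read from left to right, is a retro-Diels-Alder loss of carbon dioxide from the bicyclic adduct of a 2-pyrone and an alkyne.

B: Which bonds have to go?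

A: C4-C2 and C3-O11 break. O11 and C2 leave with the carbonyl oxygen as carbon dioxide. The six ring carbons stay behind as a benzene ring.

B: What did the blind forecast make of these structures, with no energies in hand?

A: The forecaster reasoned that the methoxy lone pairs should donate into C3 and lower the barrier. It reasoned that the benzene ring and stable carbon dioxide should outweigh the two sigma bonds lost.

B: How high is the barrier, then?

A: Here the level is ωB97M-V/def2-TZVP//B3LYP-D3(BJ)/def2-SVP in the gas phase, energies are told in electronic energy and a barrier is measured from the reactant at its lowest located minimum, save where something else is named. The calculation gives a barrier that comes to 10.2 kcal/mol above the reactant at its lowest located minimum, in electronic energy at ωB97M-V/def2-TZVP//B3LYP-D3(BJ)/def2-SVP in the gas phase. The blind forecast of 22.0 kcal/mol for the barrier in electronic energy above the reactant at its lowest located minimum at ωB97M-V/def2-TZVP//B3LYP-D3(BJ)/def2-SVP in the gas phase came out 11.8 kcal/mol too high.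

B: Now bring in the vibrations. What happens with zero-point energy?

A: That correction leaves a barrier that comes to 9.3 kcal/mol above the reactant at its lowest located minimum, in electronic energy with zero-point energy at ωB97M-V/def2-TZVP//B3LYP-D3(BJ)/def2-SVP in the gas phase.

B: And the enthalpy of activation, what is that exactly?

A: It is the heat that a mole of molecules takes up at constant pressure on the way to the saddle point. That quantity yields a barrier that comes to 9.2 kcal/mol above the reactant at its lowest located minimum, in enthalpy at ωB97M-V/def2-TZVP//B3LYP-D3(BJ)/def2-SVP in the gas phase.

B: Free energy?

A: The harmonic treatment brings a barrier that comes to 9.4 kcal/mol above the reactant at its lowest located minimum, in free energy (harmonic, 1 atm) at ωB97M-V/def2-TZVP//B3LYP-D3(BJ)/def2-SVP in the gas phase. Handling the low modes after Grimme brings a barrier that comes to 9.3 kcal/mol above the reactant at its lowest located minimum, in free energy (low modes after Grimme, 1 atm) at ωB97M-V/def2-TZVP//B3LYP-D3(BJ)/def2-SVP in the gas phase.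

B: And the standard state?

A: Changing it yields a barrier that comes to 9.4 kcal/mol above the reactant at its lowest located minimum, in free energy (harmonic, 1 M) at ωB97M-V/def2-TZVP//B3LYP-D3(BJ)/def2-SVP in the gas phase and a barrier that comes to 9.3 kcal/mol above the reactant at its lowest located minimum, in free energy (low modes after Grimme, 1 M) at ωB97M-V/def2-TZVP//B3LYP-D3(BJ)/def2-SVP in the gas phase.

B: From where else can the count begin?

A: The path itself offers a starting point, and from there we have a barrier that comes to 10.1 kcal/mol above the minimum at the reactant end of the path, in electronic energy at ωB97M-V/def2-TZVP//B3LYP-D3(BJ)/def2-SVP in the gas phase.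

B: Where does the step lead?

A: The path ends give a reaction energy that comes to -50.3 kcal/mol between the minima at the two ends of the path, in electronic energy at B3LYP-D3(BJ)/def2-SVP in the gas phase. The same ends also give a reaction energy that comes to -43.8 kcal/mol between the minima at the two ends of the path, in electronic energy at ωB97M-V/def2-TZVP//B3LYP-D3(BJ)/def2-SVP in the gas phase. The relaxed molecules give a reaction energy that comes to -39.8 kcal/mol between the separate, relaxed molecules of the two sides, in electronic energy at ωB97M-V/def2-TZVP//B3LYP-D3(BJ)/def2-SVP in the gas phase. The blind forecast of -55.0 kcal/mol for the reaction energy in electronic energy between the separate, relaxed molecules of the two sides at ωB97M-V/def2-TZVP//B3LYP-D3(BJ)/def2-SVP in the gas phase came out 15.2 kcal/mol too low.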